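The frontier orbital energies of the two molecules open this case, the step `Cl[C:8]#[CH:5].C[B:4](Cl)[Cl:1]>>C[B:4](Cl)/[C:8](Cl)=[CH:5]\[Cl:1]`. Here partner A is `[CH:5]#[C:8]Cl`, which bears C5 and C8, and partner B is `C[B:4](Cl)[Cl:1]`, which bears Cl1 and B4. For one pairing of occupied and empty orbitals, the calculation places the HOMO of partner A at -7.5 eV at B3LYP-D3(BJ)/def2-SVP and the LUMO of partner B at -1.1 eV at B3LYP-D3(BJ)/def2-SVP. The reverse pairing has the HOMO of partner B at -8.4 eV at B3LYP-D3(BJ)/def2-SVP and the LUMO of partner A at 0.9 eV at B3LYP-D3(BJ)/def2-SVP. Which occupied orbital lies closer to the empty orbital of the other molecule? The gap from the HOMO of partner B to the LUMO of partner A at B3LYP-D3(BJ)/def2-SVP, 9.4 eV, is larger than the gap from the HOMO of partner A to the LUMO of partner B at B3LYP-D3(BJ)/def2-SVP, 6.4 eV.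

The step drawn here, read from left to right, is a haloboration of an alkyne, boron and the halogen adding to one side over four centres. The drawn structures set out the task. In partner A, C8 bears a chlorine and C5 a hydrogen, and these two carbons share a triple bond. In partner B, boron carries a methyl group and two chlorines, one of which is Cl1. The new bonds are C8-B4 and C5-Cl1, and B4-Cl1 breaks. Between C8 and C5 the drawing goes from a triple to a double bond, while boron keeps its methyl group and its other chlorine.

By bond order is meant the Wiberg bond order in the IAO basis, by charge the IAO charge, at B3LYP-D3(BJ)/def2-SVP. How far has each of the three bonds come at the saddle point, and where does that point lie between the two ends? The optimised saddle point has a single imaginary frequency of 298i cm-1 and C8-B4 at 1.75 Å and C5-Cl1 at 2.48 Å and B4-Cl1 at 1.95 Å at the transition state. For reference, the end points of the path have C8-B4 at 1.57 Å and C5-Cl1 at 1.74 Å at the product end of the path, and B4-Cl1 at 1.77 Å at the reactant end of the path. In bond order, C8-B4 stands at 58% of its change in bond order at the transition state, C5-Cl1 stands at 21% of its change in bond order, and B4-Cl1 stands at 34% of its change in bond order. At the transition state, C5-Cl1 is less advanced than C8-B4, and at the transition state, B4-Cl1 is less advanced than C8-B4. Along the path C5-Cl1 and B4-Cl1 change together. The three forming and breaking bonds have made 38% of their change in bond order on average at the transition state, and this is an early transition state. The path runs in one stage, with a synchronicity of 0.73 at the transition state.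

Which partner gives electrons on the way to this point? Partner A has given up 0.24 e of charge at the transition state, and partner B has taken up 0.24 e of charge at the transition state.

How high is the climb, and where does the step end? The setting, unless another is named: free energy (harmonic, 1 M), ωB97X-D/def2-TZVP//B3LYP-D3(BJ)/def2-SVP, the gas phase; a barrier is measured from the complex of the two partners. The calculation gives a barrier of 31.4 kcal/mol in free energy (harmonic, 1 M) above the complex of the two partners at ωB97X-D/def2-TZVP//B3LYP-D3(BJ)/def2-SVP in the gas phase. Beyond the saddle point comes a -14.9 kcal/mol reaction energy in free energy (harmonic, 1 M) between the minima at the two ends of the path at ωB97X-D/def2-TZVP//B3LYP-D3(BJ)/def2-SVP in the gas phase.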